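The drawn structures show where the two reactions differ. Both start from the diene `C/[CH:8]=[CH:7]/[CH:3]=[CH:1]/Cl`, which carries a methyl group on C8 and a chlorine on C1. One aldehyde is `FC(F)[CH:6]=[O:9]`, with a difluoromethyl group on the carbonyl carbon C6; the other is `c1coc([CH:6]=[O:9])n1`, with an oxazol-2-yl group on that carbon. The difluoromethyl reaction is drawn as `C/[CH:8]=[CH:7]/[CH:3]=[CH:1]/Cl.FC(F)[CH:6]=[O:9]>>C[C@H:8]1[CH:7]=[CH:3][C@@H:1](Cl)[O:9][C@H:6]1C(F)F`. The new bonds are C8-C6 and C1-O9. C6-O9, C8-C7 and C3-C1 drop to single bonds, and C7-C3 rises to a double bond. The one change in structure therefore sits directly on a reacting atom, C6, which gains a bond.

From the structures one would expect the difluoromethyl group to deplete C6 strongly through the sigma framework and to offer no conjugation that would stabilize the aldehyde. The forecaster reasoned that the oxazol-2-yl ring would also withdraw electrons, but that its conjugation would stabilize the aldehyde before reaction. The forecaster expected the difluoromethyl member to have the lower barrier, and it judged how wide the gap would be. The setting, unless another is named: electronic energy, ωB97M-V/def2-TZVP//B3LYP-D3(BJ)/def2-SVP, the gas phase, with a barrier measured from the separated molecules. The blind forecast that the difluoromethyl member would have the lower barrier holds: the barrier in electronic energy above the separated molecules at ωB97M-V/def2-TZVP//B3LYP-D3(BJ)/def2-SVP in the gas phase for the oxazol-2-yl member, 21.6 kcal/mol, is higher than that for the difluoromethyl member, 19.5 kcal/mol. The barrier in electronic energy above the separated molecules at ωB97M-V/def2-TZVP//B3LYP-D3(BJ)/def2-SVP in the gas phase of the oxazol-2-yl member lies 2.1 kcal/mol above that of the difluoromethyl member. On the width of that gap, the blind forecast of 3.0 kcal/mol for the gap by which the difluoromethyl member would lie below the other, both barriers taken in electronic energy above the separated molecules at ωB97M-V/def2-TZVP//B3LYP-D3(BJ)/def2-SVP in the gas phase, came out 0.9 kcal/mol too large, which counts as a hit.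

The transition state of each member is endo, with six reacting atoms in its ring. By bond order is meant the Wiberg bond order in the IAO basis, by charge the IAO charge, at B3LYP-D3(BJ)/def2-SVP. The group stands on C6. The bonds to ask about are then C8-C6 and C1-O9. C8-C6 is further along than C1-O9 at the transition state of the difluoromethyl member. For the evenness of the two bonds, the synchronicity at the transition state of the difluoromethyl member, 0.71, is smaller than that at the transition state of the oxazol-2-yl member, 0.87. Across the overall progress and the carbon charges, the two members are about the same in the mean share of their change in bond order that the two forming bonds have made, the charge on C8, the charge on C1 and the charge on C6, all at the transition state. At the carbonyl oxygen, the charge on O9 at the transition state of the oxazol-2-yl member, -0.44 e, is more positive than that at the transition state of the difluoromethyl member, -0.47 e. Where the step ends comes next: the reaction energy in electronic energy between the separate, relaxed molecules of the two sides at ωB97M-V/def2-TZVP//B3LYP-D3(BJ)/def2-SVP in the gas phase for the difluoromethyl member, -32.3 kcal/mol, is lower than that for the oxazol-2-yl member, -29.0 kcal/mol. The closing comparison uses the level of the geometry optimisation, where the barrier in electronic energy above the separated molecules at B3LYP-D3(BJ)/def2-SVP in the gas phase for the difluoromethyl member, 13.2 kcal/mol, is lower than that for the oxazol-2-yl member, 17.5 kcal/mol.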